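`C[CH:4]=[N+:2]=[N-:8].C[C:7](C(=O)C(F)(F)F)=[CH2:6]`

Take nothing on trust, and begin with the ring of atoms in which the bonds change: C4, N2, N8, C7 and C6, five atoms in all. What exactly is drawn? The reaction reads `C[CH:4]=[N+:2]=[N-:8].C[C:7](C(=O)C(F)(F)F)=[CH2:6]>>C[C@@H:4]1[N:2]=[N:8][C@@:7](C)(C(=O)C(F)(F)F)[CH2:6]1`. On the left, the chain C4, N2, N8 carries a formal plus charge on N2 and a formal minus charge on N8, and C4 bears a methyl group. In the partner, C6 is a methylene end, joined by a double bond to C7, and C7 bears a methyl group and a carbonyl group that carries the trifluoromethyl group. The step drawn here, read from left to right, is a 1,3-dipolar cycloaddition of a diazo compound to an alkene. Now check the right side atom by atom: C4 to N2, N2 to N8, N8 to C7, C7 to C6, C6 to C4, and the ring is shut. Two bonds form, C4-C6 and N8-C7. C4-N2 drops to a single bond, and C6-C7 drops to a single bond. The drawing stops there: it gives neither the place of the transition state on the path nor the order in which the new bonds arrive.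

Here the level is B3LYP-D3(BJ)/def2-SVP in the gas phase, energies are told in electronic energy and a barrier is measured from the complex of the two partners, save where something else is named. By bond order is meant the Wiberg bond order in the IAO basis, by charge the IAO charge.

What separates C4 from C6, and N8 from C7, at a point on the way up? Once 25% of the stretch of the path in which the bonds change lies behind, the electronic energy at B3LYP-D3(BJ)/def2-SVP in the gas phase has come to 7.5 kcal/mol above the complex of the two partners; C4-C6 measures 2.23 Å (bond order 0.31), N8-C7 measures 2.58 Å (0.13). Where, then, does the transition state itself lie? The transition state is reached at 30% of the stretch of the path in which the bonds change. Its shape in the calculation is s-trans: the carbonyl group on C7 has its oxygen on the side of its bond to C7 away from the double bond C6-C7. How much of the change in bond order do the forming bonds hold there? The two forming bonds have made 28% of their change in bond order at the transition state, on average: by that measure (under 40% early, over 60% late) it is early; where it lies on the way, in per cent of the stretch, is another measure. Which of the two new bonds has come further at that saddle point? C4-C6 is further along than N8-C7 at the transition state. And how high does it stand? The calculation gives a 7.7 kcal/mol barrier in electronic energy above the complex of the two partners at B3LYP-D3(BJ)/def2-SVP in the gas phase. Beside it stands a 10.0 kcal/mol barrier in electronic energy above the complex of the two partners at ωB97M-V/def2-TZVP//B3LYP-D3(BJ)/def2-SVP in the gas phase.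

A single snapshot proves little, so press the point: do C4-C6 and N8-C7 change together, or one after the other? Along the path C4-C6 changes before N8-C7. At which places on the stretch is each of them half changed? C4-C6 is half changed at 37% of the stretch of the path in which the bonds change, and N8-C7 is half changed at 65% of that stretch. What do C4-C6 and N8-C7 measure where that stretch closes? Once 100% of the stretch of the path in which the bonds change lies behind, the electronic energy at B3LYP-D3(BJ)/def2-SVP in the gas phase has come to 22.3 kcal/mol below the complex of the two partners; C4-C6 measures 1.56 Å (bond order 0.97), N8-C7 measures 1.65 Å (0.83). Yet the point at 100% of that stretch is not the path's end: its energy stands 2.5 kcal/mol above the minimum at the product end of the path. The calculation closes with a reaction energy that comes to -24.8 kcal/mol in electronic energy between the minima at the two ends of the path at B3LYP-D3(BJ)/def2-SVP in the gas phase. With the geometries unchanged, a better level, ωB97M-V/def2-TZVP, gives this step a reaction energy of -33.0 kcal/mol.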